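The step under discussion is drawn as `C[C@H:3]1[O:7][C:6](=O)[CH2:1][CH:4]=[C:5]1c1ccoc1>>C/[CH:3]=[C:5](\c1ccoc1)[CH:4]=[CH2:1].O=[C:6]=[O:7]`. On the left stands a six-membered ring made up of C1, C4, C5, C3, O7 and C6. C3 carries a methyl group and is bonded to the ring oxygen O7. C5, its neighbour in the ring, carries the furan ring and is doubly bonded to C4. C6 is a carbonyl carbon, and C1 is a methylene group between C6 and C4. On the right stand two molecules: a diene, with the furan ring on C5 and the methyl group on C3, and carbon dioxide, built from C6, O7 and the carbonyl oxygen.

Reading across the arrow, two bonds break, C1-C6 and C3-O7. C1-C4 rises to a double bond. C5-C3 rises to a double bond. C4-C5 drops to a single bond. O7-C6 rises to a double bond. The step drawn here, read from left to right, is a retro-hetero-Diels-Alder loss of carbon dioxide from a 3,6-dihydro-2-pyranone to a diene.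

The drawing leaves the energies open. How high does the saddle point between these two sides stand? What reaction energy belongs to the step? And how far do these numbers differ from level to level?

The saddle point and the minima on both sides were optimised at B3LYP-D3(BJ)/def2-SVP in the gas phase, and each other level discussed here is a single point on those geometries. Energies are given in electronic energy at B3LYP-D3(BJ)/def2-SVP in the gas phase, unless something else is named, and a barrier is counted from the reactant at its lowest located minimum. The passage from the ring to the two molecules has a barrier in electronic energy above the reactant at its lowest located minimum at B3LYP-D3(BJ)/def2-SVP in the gas phase that comes to 38.4 kcal/mol. The step as a whole comes with a 6.0 kcal/mol reaction energy in electronic energy between the separate, relaxed molecules of the two sides at B3LYP-D3(BJ)/def2-SVP in the gas phase.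

Next in line is B3LYP/def2-SVP. Here the calculation arrives at a barrier in electronic energy above the reactant at its lowest located minimum at B3LYP/def2-SVP//B3LYP-D3(BJ)/def2-SVP in the gas phase that comes to 38.8 kcal/mol. The step as a whole comes with a 1.5 kcal/mol reaction energy in electronic energy between the separate, relaxed molecules of the two sides at B3LYP/def2-SVP//B3LYP-D3(BJ)/def2-SVP in the gas phase. Set against B3LYP-D3(BJ)/def2-SVP, B3LYP/def2-SVP//B3LYP-D3(BJ)/def2-SVP moves the barrier, counted from the reactant at its lowest located minimum, by 0.4 kcal/mol, which counts as about the same, both in electronic energy in the gas phase.

The remaining level is M06-2X/6-31G(d). The passage from the ring to the two molecules now has a barrier in electronic energy above the reactant at its lowest located minimum at M06-2X/6-31G(d)//B3LYP-D3(BJ)/def2-SVP in the gas phase that comes to 47.2 kcal/mol. For the step as a whole, the calculation has an 11.3 kcal/mol reaction energy in electronic energy between the separate, relaxed molecules of the two sides at M06-2X/6-31G(d)//B3LYP-D3(BJ)/def2-SVP in the gas phase. Set against B3LYP-D3(BJ)/def2-SVP, M06-2X/6-31G(d)//B3LYP-D3(BJ)/def2-SVP raises the barrier, counted from the reactant at its lowest located minimum, by 8.8 kcal/mol, both in electronic energy in the gas phase. Outside that comparison, ωB97M-V/def2-TZVP, which benchmarks usually find more accurate, gives this step a barrier of 43.6 kcal/mol and a reaction energy of +5.3 kcal/mol on the same geometries.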